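`C[N+:1](=[CH2:6])[CH2-:8].C[CH:7]=[CH2:3]>>C[N:1]1[CH2:6][CH2:3][C@@H:7](C)[CH2:8]1`

`CC(=O)/[CH:6]=[N+:1](\C)[CH2-:8].C[CH:7]=[CH2:3]>>CC(=O)[C@H:6]1[N:1](C)[CH2:8][C@H:7](C)[CH2:3]1`

The two reactions shown share their class: either one, taken from left to right as drawn, is a 1,3-dipolar cycloaddition of an azomethine ylide to an alkene.

The hydrogen member and the acetyl member share their alkene on the left-hand side: C7 carries a methyl group, C3 is a methylene end, and a double bond joins the two. Each azomethine ylide has N1, with a methyl group and a formal positive charge, double-bonded to C6 and single-bonded to C8, a methylene carbon with a formal negative charge. The right-hand side of either reaction is one uncharged molecule, a five-membered ring that runs N1, C6, C3, C7, C8 and back to N1. Two bonds are new there: C6-C3 and C8-C7. No bond is gone altogether; C3-C7 and C6-N1 each drop to a single bond, and both formal charges are gone. The one group that is changed stands on C6. In the hydrogen member, that atom carries two hydrogens on each side; in the acetyl member, an acetyl group, attached through its carbonyl carbon, takes the place of one of them. The group sits directly on an atom whose bonds change, on both sides, and on the right-hand side that atom is the ring carbon bonded to N1 and C3.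

What is compared throughout is the electronic reaction energy in the gas phase; lower means more negative or less positive, and a lower member is named only where the two differ by more than 1.0 kcal/mol; the four numbers rest on the structures optimised at B3LYP-D3(BJ)/def2-SVP; right-hand side less left-hand side, taken between the separate, relaxed molecules of the two sides: that is either member's reaction energy. At B3LYP/def2-SVP the reaction energy of the hydrogen member is -63.3 kcal/mol and that of the acetyl member -46.1 kcal/mol, so that the hydrogen member lies 17.2 kcal/mol lower. At B3LYP-D3(BJ)/def2-SVP, -69.1 kcal/mol is computed as the reaction energy of the hydrogen member, -53.5 kcal/mol as that of the acetyl member; the hydrogen member's reaction energy is the lower of the two, by 15.6 kcal/mol. The acetyl member's reaction energy less the hydrogen member's equals the energy of an exchange on paper, in which the acetyl member's reaction runs forwards and the hydrogen member's backwards. The shifts from B3LYP/def2-SVP to B3LYP-D3(BJ)/def2-SVP are -5.8 kcal/mol (the hydrogen member) and -7.4 kcal/mol (the acetyl member): the difference goes from +17.2 kcal/mol to +15.6 kcal/mol, a change of 1.6 kcal/mol. For this class the count runs over 603 pairs, which draw on 487 reactions: the median shift of a reaction energy is 7.7 kcal/mol in size, the median change of a difference 0.8 kcal/mol; eight in ten differences change by 1.4 kcal/mol or less; ranking is possible at B3LYP/def2-SVP for 487 pairs: at B3LYP-D3(BJ)/def2-SVP the ranking comes out the same in 442, opposite in 2, too close to call in 43; this pair was itself counted for the class. In the case of one more pair from this class, take the difference at B3LYP-D3(BJ)/def2-SVP to be its value at B3LYP/def2-SVP: within 1.4 kcal/mol of that value eight times out of ten; of the 487 ranked pairs the ranking survives in 442; single reaction energies are shifted at least twice as much, 7.7 kcal/mol against 0.8 kcal/mol in the median; the counts compare one setting with the other and give no verdict on either level. The rule, applied to this pair, misses by 1.6 kcal/mol, outside the 1.4 kcal/mol allowed; at B3LYP/def2-SVP as at B3LYP-D3(BJ)/def2-SVP, the lower reaction energy belongs to the hydrogen member.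

How often such an estimate holds was counted on some computed cases of the class; for further cases it may hold less often.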